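Which groups sit on the reacting atoms of `O=C1[C:1](=[CH2:9])[C@H]2[C@@H](O)[C@@H]1C1[C@]3(CCCC(C)([C@@H]3CCC=1C2)C)C.C[CH:4]C>>C1[C@@H]2[C@@H](O)[C@H](C3[C@]4(CCCC(C)([C@@H]4CCC=31)C)C)C(=O)[C:1]2[CH2:9][CH:4](C)C`? C9 is a terminal methylene carbon, doubly bonded to C1. C1 is a ring carbon that carries the ketone carbonyl group. C4 is the radical centre of the isopropyl radical and bears two methyl groups.

Which bonds change? C9-C4 forms and C9-C1 turns into a single bond. In the product the unpaired electron sits on C1. As drawn, the step is an attack of a carbon radical on the unsubstituted end of an alkene that bears a carbonyl group.

What would one expect from these structures? The forecaster reasoned that the isopropyl radical would be fairly nucleophilic and that the carbonyl group would activate the alkene toward it. It expected polar charge transfer to help the transition state. Attack at the methylene end should meet little penalty from the ring framework. The forecaster assumed that dispersion would hold the partners together, and that a barrier counted from that arrangement should exceed one counted from the separated partners. The forecaster also expected a strongly exothermic step to have an early transition state, with the forming bond long.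

How long are the two bonds at the saddle point? The computation shows C9-C4 at 2.40 Å in the transition state and a C9-C1 distance of 1.35 Å in the transition state. The forecast of 2.33 Å for C9-C4 turned out 0.07 Å too short. The two outer structures add a C9-C1 distance of 1.32 Å at the reactant end, a C9-C1 distance of 1.48 Å at the end of the path and a C9-C4 distance of 1.55 Å at the path's product end.

How high does the barrier lie? For the energies, the measure is gas-phase electronic energy, from the two partners' complex. OrbMol v2 (a neural network potential) produced the energies and coordinates. The climb comes out as a 2.8 kcal/mol barrier. The blind guess of 5.5 kcal/mol for the barrier lay 2.7 kcal/mol too high. The barrier starts from a single arrangement and conformer of the partners, and a lower one is not ruled out.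

And the energy of the product? The calculation gives a reaction energy that comes to -32.4 kcal/mol between the two end minima. The potential stands in for ωB97M-V in def2-TZVPD.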